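In `CO[C:7]([CH:2]=[CH2:8])=[CH2:4].FC(F)[CH:1]=[O:3]>>CO[C:7]1=[CH:2][CH2:8][C@@H:1](C(F)F)[O:3][CH2:4]1`, a methoxy group sits on C7, next to the methylene end C4, and a difluoromethyl group sits on the carbonyl carbon C1. C2 links C7 to the other methylene end, C8. The step drawn here, read from left to right, is a hetero-Diels-Alder reaction of a diene with a heterodienophile. Two bonds form, C8-C1 and C4-O3, and they close a six-membered ring. C2-C7 rises to a double bond, while C8-C2, C7-C4 and C1-O3 each drop to a single bond.

The forecaster reasoned that the methoxy group would raise the diene's filled orbital. The difluoromethyl group should lower the aldehyde's empty orbital, and both effects should ease the addition. The forecaster judged the regiochemistry poorly matched because C4 should be the most nucleophilic diene position with C1 as its natural partner. The forecaster concluded that the barrier should sit above that of the matched regioisomer. For the reaction energy, the forecaster reasoned that two pi bonds would give way to two new single bonds in a six-membered ring. The strong carbon-oxygen bond should help, while the lost diene conjugation and the fluorinated substituent should offset part of the gain. The step should be strongly downhill.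

The setting, unless another is named: electronic energy, ωB97M-V/def2-TZVP//B3LYP-D3(BJ)/def2-SVP, the gas phase, with a barrier measured from the separated molecules. The calculation finds for the exo saddle point, where the reacting atoms form a ring of six, a barrier that comes to 24.2 kcal/mol above the separated molecules, in electronic energy at ωB97M-V/def2-TZVP//B3LYP-D3(BJ)/def2-SVP in the gas phase. The blind forecast of 22.0 kcal/mol for the barrier in electronic energy above the separated molecules at ωB97M-V/def2-TZVP//B3LYP-D3(BJ)/def2-SVP in the gas phase lies 2.2 kcal/mol under the calculated value.

The kind of energy comes next. Zero-point energy brings a barrier that comes to 26.0 kcal/mol above the separated molecules, in electronic energy with zero-point energy at ωB97M-V/def2-TZVP//B3LYP-D3(BJ)/def2-SVP in the gas phase. Enthalpy brings a barrier that comes to 25.1 kcal/mol above the separated molecules, in enthalpy at ωB97M-V/def2-TZVP//B3LYP-D3(BJ)/def2-SVP in the gas phase. The free energy of activation is the gap in free energy between the saddle point and the separated molecules in their standard state. The harmonic treatment gives a barrier that comes to 39.4 kcal/mol above the separated molecules, in free energy (harmonic, 1 atm) at ωB97M-V/def2-TZVP//B3LYP-D3(BJ)/def2-SVP in the gas phase. The low modes after Grimme give a barrier that comes to 39.9 kcal/mol above the separated molecules, in free energy (low modes after Grimme, 1 atm) at ωB97M-V/def2-TZVP//B3LYP-D3(BJ)/def2-SVP in the gas phase. A change of standard state brings a barrier that comes to 37.5 kcal/mol above the separated molecules, in free energy (harmonic, 1 M) at ωB97M-V/def2-TZVP//B3LYP-D3(BJ)/def2-SVP in the gas phase. For the low modes after Grimme, that change brings a barrier that comes to 38.1 kcal/mol above the separated molecules, in free energy (low modes after Grimme, 1 M) at ωB97M-V/def2-TZVP//B3LYP-D3(BJ)/def2-SVP in the gas phase.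

Turning to the level of theory, on the geometries optimised at B3LYP-D3(BJ)/def2-SVP, the saddle point's and those of the minima on both sides, the barrier in electronic energy above the separated molecules in the gas phase comes to 17.0 kcal/mol at B3LYP-D3(BJ)/def2-SVP, 18.5 kcal/mol at PBE0-D3(BJ)/def2-TZVP, 23.3 kcal/mol at ωB97X-D/6-311+G(d,p), 25.2 kcal/mol at ωB97X-D/def2-TZVP and 24.2 kcal/mol at ωB97M-V/def2-TZVP. Against the geometry's own level, from B3LYP-D3(BJ)/def2-SVP to PBE0-D3(BJ)/def2-TZVP//B3LYP-D3(BJ)/def2-SVP the barrier, counted from the separated molecules, rises by 1.5 kcal/mol; both barriers are in electronic energy in the gas phase. Next in the series, from B3LYP-D3(BJ)/def2-SVP to ωB97X-D/6-311+G(d,p)//B3LYP-D3(BJ)/def2-SVP the barrier, counted from the separated molecules, rises by 6.3 kcal/mol; both barriers are in electronic energy in the gas phase. Then, from B3LYP-D3(BJ)/def2-SVP to ωB97X-D/def2-TZVP//B3LYP-D3(BJ)/def2-SVP the barrier, counted from the separated molecules, rises by 8.2 kcal/mol; both barriers are in electronic energy in the gas phase.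

The solvent shifts come last. At B3LYP-D3(BJ)/def2-SVP, in electronic energy, a conductor-like polarizable continuum model of acetonitrile in place of the gas phase moves the barrier, counted from the separated molecules, by 0.4 kcal/mol: the two values count as about the same. Beside it, at B3LYP-D3(BJ)/def2-SVP, in electronic energy, the SMD (solvation model based on density) continuum model of acetonitrile in place of the gas phase moves the barrier, counted from the separated molecules, by 0.0 kcal/mol: the two values count as about the same. For the other solvent, at B3LYP-D3(BJ)/def2-SVP, in electronic energy, a conductor-like polarizable continuum model of toluene in place of the gas phase moves the barrier, counted from the separated molecules, by 0.2 kcal/mol: the two values count as about the same. Likewise, at B3LYP-D3(BJ)/def2-SVP, in electronic energy, the SMD (solvation model based on density) continuum model of toluene in place of the gas phase moves the barrier, counted from the separated molecules, by 0.2 kcal/mol: the two values count as about the same.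

The path ends in a -24.4 kcal/mol reaction energy between the minima at the two ends of the path, in electronic energy at ωB97M-V/def2-TZVP//B3LYP-D3(BJ)/def2-SVP in the gas phase. It also shows a -22.8 kcal/mol reaction energy between the minima at the two ends of the path, in electronic energy at B3LYP-D3(BJ)/def2-SVP in the gas phase. The step also has a -33.4 kcal/mol reaction energy between the separate, relaxed molecules of the two sides, in electronic energy at ωB97M-V/def2-TZVP//B3LYP-D3(BJ)/def2-SVP in the gas phase. The blind forecast of -25.0 kcal/mol for the reaction energy in electronic energy between the separate, relaxed molecules of the two sides at ωB97M-V/def2-TZVP//B3LYP-D3(BJ)/def2-SVP in the gas phase lies 8.4 kcal/mol over the calculated value.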